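Let us start with what the forecaster could see and what it could not: it had the drawn structures, the bonds that change, the level, the medium and the boat shape it was asked about, and not one number from the calculation. We put the same drawing on the board: `CO[C:9](=[CH2:8])[O:4][CH2:3]/[CH:5]=[CH:2]/CC(C)C>>CO[C:9]([CH2:8][C@@H:2](CC(C)C)[CH:5]=[CH2:3])=[O:4]`.

As drawn, from left to right, this step is a Claisen-type [3,3]-sigmatropic rearrangement of an allyl vinyl or allyl aryl ether, sulfide or amine.

Let us read the left side slowly. C9 carries a methoxy group and O4, and it is doubly bonded to the methylene carbon C8. O4 is joined to C3, C3 is joined to C5, and C5 is doubly bonded to C2, which carries the isobutyl group. On the right side, C8-C2 is a new bond and O4-C3 is lost. C9-O4 rises to a double bond, and so does C3-C5. C8-C9 drops to a single bond, and so does C5-C2.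

The forecaster reasoned that the methoxy group on C9 would push electron density toward C8 and make the new carbon-carbon bond form more readily. It reasoned that the same group should also stabilise the ester character developing at C9 and O4. The forecaster argued that a boat should carry torsional and flagpole penalties against a chair. The barrier should therefore land toward the upper end of the range for shifts of this kind. The forecaster expected O4-C3 to be clearly stretched at the saddle point, because the ether oxygen would be a good leaving partner. The C8-C2 distance should stay long, because the methylene end would be a soft, diffuse nucleophile. The forecaster judged that the geometry would look like neither end of the path, and it concluded that the transition state would be central.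

Now we turn to the energies. Barriers are counted from the reactant at its lowest located minimum; unless something else is named they are given in electronic energy, in the gas phase, at ωB97M-V/def2-TZVP//B3LYP-D3(BJ)/def2-SVP. We begin with the overall balance of the step, which the calculation gives as a reaction energy in electronic energy between the separate, relaxed molecules of the two sides at ωB97M-V/def2-TZVP//B3LYP-D3(BJ)/def2-SVP in the gas phase that comes to -35.0 kcal/mol. The climb comes out as a 26.9 kcal/mol barrier in electronic energy above the reactant at its lowest located minimum at ωB97M-V/def2-TZVP//B3LYP-D3(BJ)/def2-SVP in the gas phase. The blind forecast of 28.0 kcal/mol for the barrier in electronic energy above the reactant at its lowest located minimum at ωB97M-V/def2-TZVP//B3LYP-D3(BJ)/def2-SVP in the gas phase lies 1.1 kcal/mol over the calculated value and counts as a hit.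

Next we look at the saddle point itself, where in the calculation the reacting atoms form a ring of six atoms in a boat. The carbon-oxygen bond that breaks starts as O4-C3 at 1.42 Å at the reactant end of the path and stands as O4-C3 at 1.89 Å at the transition state. The forecast of 1.95 Å for O4-C3 is 0.06 Å longer than the calculated value and counts as a hit.

On the carbon-carbon side, the product end has C8-C2 at 1.55 Å at the product end of the path, and the optimised saddle point has C8-C2 at 2.56 Å at the transition state. The forecast of 2.25 Å for C8-C2 is 0.31 Å shorter than the calculated value.

That leaves the question of how far the bonds have come, and for it, by bond order is meant the Wiberg bond order in the IAO basis, by charge the IAO charge, at B3LYP-D3(BJ)/def2-SVP. Along the path the bonds change in one stage, and along the path O4-C3 changes before C8-C2. The two drawn bonds carry a bond order of 0.22 for C8-C2 at the transition state and a bond order of 0.46 for O4-C3. Around the ring we also find a bond order of 1.32 for C9-O4 and a bond order of 1.35 for C3-C5. Beside them stand a bond order of 1.50 for C8-C9 and a bond order of 1.57 for C5-C2. Among the charges we note O4 with a charge of -0.35 e at the reactant end of the path, then O4 with a charge of -0.45 e at the transition state. The methylene end shows C8 with a charge of -0.46 e at the reactant end of the path, then C8 with a charge of -0.39 e at the transition state.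

Let us write the progress of the two drawn bonds on the board. C8-C2 stands at 23% of its change in bond order, and O4-C3 stands at 51% of its change in bond order. The step has a synchronicity of 0.62 at the transition state. On average the two forming and breaking bonds stand at 37% of their change in bond order at the transition state. The blind forecast that the transition state would be central does not hold: this is an early transition state.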